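The forecaster thought of this step as a cycloaddition between an electron-poor diene and an electron-rich dienophile. First the structures: partner A is `[cH:2]1[cH:11][n:1][n:5][cH:6][n:9]1`, which bears N1, C2, N5, C6, N9 and C11, and partner B is `[CH2:10]=[C:7](C)C(C)C`, which bears C7 and C10. The ring holds three nitrogens. C6 stands between N5 and N9, and C11 stands between N1 and C2. On the alkene, C7 bears a methyl and an isopropyl group, and C10 is a bare methylene. C11-C7 and C6-C10 are the two bonds that form.

The forecaster reasoned that the alkyl groups on C7 would push electron density toward C10. It concluded that C10 should be the nucleophilic end of the alkene. It reasoned that C6 would be the most electron-poor carbon of the ring because two nitrogens flanked it. It thought C11 would be less electrophilic with only one nitrogen beside it. The natural pairing would then be C10 with C6, and that bond should be the one developed at the saddle point. The forecaster expected C11-C7 to stay clearly longer, since the methyl and isopropyl groups would resist close approach to a less electrophilic carbon.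

For the climb, the forecaster argued that the ring would have to give up the stabilisation of its conjugated system. It assumed that the alkene would bring only alkyl donation and that the groups on C7 would add cost. It expected both partners to need substantial distortion. With one bond developed and the other trailing, the transition state should sit near the middle of the path.

Now the calculation, starting with the overall shape: along the path the bonds change in one stage. At the methylene end, the calculation has C6-C10 at 1.55 Å at the product end of the path and C6-C10 at 2.03 Å at the transition state. The forecast of 2.15 Å for C6-C10 is 0.12 Å longer than the calculated value and counts as a hit. At the substituted end, the path has C11-C7 at 1.59 Å at the product end of the path and C11-C7 at 2.26 Å at the transition state. The forecast of 2.60 Å for C11-C7 is 0.34 Å longer than the calculated value.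

Lengths done, on to the bonding. By bond order is meant the Wiberg bond order in the IAO basis, by charge the IAO charge, at B3LYP-D3(BJ)/def2-SVP. Around the ring, the calculation has N1-N5 with a bond order of 1.63 at the transition state, C2-N9 with a bond order of 1.63 and C11-N1 with a bond order of 1.26. The remaining ring bonds come in at C2-C11 with a bond order of 1.21, N5-C6 with a bond order of 1.19 and C6-N9 with a bond order of 1.22. The old alkene bond stands at C7-C10 with a bond order of 1.42. For the new bonds, the bond order of C11-C7 at the transition state, 0.34, is smaller than that of C6-C10, 0.47. C11-C7 has covered 37% of the way to its product bond order at the transition state, and C6-C10 has covered 49% of the way to its product bond order. The two forming bonds have made 43% of their change in bond order on average, with a synchronicity of 0.87 at the transition state. On the position along the path: the blind forecast that the transition state would be central holds: the saddle point is central.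

Charge between the two molecules comes next. Partner A has taken up 0.14 e of charge at the transition state, and partner B has given up 0.14 e of charge at the transition state.

Then the energies. The level is ωB97M-V/def2-TZVP//B3LYP-D3(BJ)/def2-SVP in the gas phase and the energies are given in enthalpy, unless something else is named; a barrier is counted from the complex of the two partners. For the whole step, the calculation gives a reaction energy in enthalpy between the minima at the two ends of the path at ωB97M-V/def2-TZVP//B3LYP-D3(BJ)/def2-SVP in the gas phase that comes to -8.6 kcal/mol. On the cost of reshaping each molecule, the electronic distortion energy of partner A at B3LYP-D3(BJ)/def2-SVP in the gas phase, 26.4 kcal/mol, is larger than that of partner B, 15.4 kcal/mol.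

Last, the climb from the complex across the functionals. The barrier in enthalpy above the complex of the two partners in the gas phase, always with the saddle point and the minima on both sides as optimised at B3LYP-D3(BJ)/def2-SVP, comes to 23.8 kcal/mol at B3LYP-D3(BJ)/def2-SVP, 27.2 kcal/mol at B3LYP/6-31G(d), 26.3 kcal/mol at B3LYP-D3(BJ)/def2-TZVP, 27.0 kcal/mol at ωB97X-D/6-311+G(d,p) and 26.2 kcal/mol at ωB97M-V/def2-TZVP. The blind forecast of 27.0 kcal/mol for the barrier in enthalpy above the complex of the two partners at ωB97M-V/def2-TZVP//B3LYP-D3(BJ)/def2-SVP in the gas phase lies 0.8 kcal/mol over the calculated value and counts as a hit.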